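Student: How high is the barrier for `COC[C@@H:1]1[C:2](=O)[C:4](C)=[C:7]1C>>COC/[CH:1]=[C:7](\C)[C:4](C)=[C:2]=O`, and what does its transition state look like?

Tutor: The forecaster saw the structures, the bonds that change, the level and the medium; it saw no number of the calculation. So let us read the drawing the same way. The reactant is a four-membered ring made of C1, C2, C4 and C7. C2 carries the carbonyl oxygen. C4 and C7 share the ring double bond, and each bears a methyl group. C1 bears a hydrogen and the methoxymethyl group. Going across the arrow, C2-C1 breaks, C2-C4 rises to a double bond, C7-C1 rises to a double bond and C4-C7 drops to a single bond. The ring is gone, and C2 keeps its oxygen at the end of an open chain.

The step drawn here, read from left to right, is an electrocyclic ring opening of a cyclobutenone to a vinylketene.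

Student: What did the forecaster make of those structures?

Tutor: The forecaster reasoned that opening the four-membered ring and forming a conjugated vinylketene would drive the step. It judged that moderate heating should be enough to open this ring. It expected the methyl group on C4 and the alkyl group on C1 to take a small amount off the barrier. It guessed a figure for the barrier from these points. The forecaster reasoned that the step would be neither strongly exothermic nor strongly endothermic. It concluded that the transition state should be central, with the ring roughly midway through its change. The forecaster pictured C2-C1 as a stretched bond at that midpoint, and it guessed a length for it.

Student: And what comes out of the calculation?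

Tutor: Take the energies to begin with. What follows is electronic energy at ωB97M-V/def2-TZVP on geometries from B3LYP-D3(BJ)/def2-SVP in the gas phase wherever nothing else is named, with each barrier counted from the reactant at its lowest located minimum. The step as a whole comes with a 5.3 kcal/mol reaction energy in electronic energy between the separate, relaxed molecules of the two sides at ωB97M-V/def2-TZVP//B3LYP-D3(BJ)/def2-SVP in the gas phase. For the climb itself, the calculation arrives at a barrier of 31.0 kcal/mol in electronic energy above the reactant at its lowest located minimum at ωB97M-V/def2-TZVP//B3LYP-D3(BJ)/def2-SVP in the gas phase. The blind forecast of 29.0 kcal/mol for the barrier in electronic energy above the reactant at its lowest located minimum at ωB97M-V/def2-TZVP//B3LYP-D3(BJ)/def2-SVP in the gas phase came out 2.0 kcal/mol too low, which counts as a hit.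

Student: How long is the breaking bond at the top of that climb?

Tutor: The optimised structures have C2-C1 measuring 1.57 Å at the reactant end of the path, and then C2-C1 measuring 2.13 Å at the transition state. The forecast of 2.15 Å for C2-C1 came out 0.02 Å too long, which counts as a hit.

Student: What about the charges and the other bonds?

Tutor: One definition is needed here: the charges are IAO charges and the bond orders are of Wiberg's kind, in the IAO basis, at B3LYP-D3(BJ)/def2-SVP. The two atoms of the breaking bond start with 0.36 e on C2 at the reactant end of the path and -0.18 e on C1. The saddle point puts 0.38 e on C2 at the transition state and -0.24 e on C1. Now the bonds at that same point. The ring bond that opens has C2-C1 with a bond order of 0.41, beside C2-C4 with a bond order of 1.35. The remaining two appear as C7-C1 with a bond order of 1.34 and C4-C7 with a bond order of 1.33. C2-C1 stands at 59% of its change in bond order. The path runs in one stage. The blind forecast that the transition state would be central holds: the saddle point is central.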